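`C[C:4](=[CH2:6])[C:7](c1cccnc1)=[N+:3]=[N-:2]`

C7 carries the diazo group, with N3 attached to it and N2 at the far end, plus a pyridine ring. Next door, C4 carries a methyl group and is double-bonded to C6, a methylene end. The step as drawn is `C[C:4](=[CH2:6])[C:7](c1cccnc1)=[N+:3]=[N-:2]>>C[C:4]1=[C:7](c2cccnc2)[N:3]=[N:2][CH2:6]1`. The step drawn here, read from left to right, is a 1,5-electrocyclisation of a vinyldiazo compound to a 3H-pyrazole.

Bond bookkeeping: one bond forms, C6-N2, and none breaks. C4-C7 rises to a double bond, and C6-C4 and C7-N3 each drop to a single bond. The product ring has five atoms, two of them nitrogen.

Before any numbers, what would the structures alone say? The forecaster reasoned that the pyridine ring conjugated with the diazo group and stabilised the open reactant. It reasoned that losing this conjugation at C7 would push the barrier up. The forecaster expected strong exothermicity to pull the transition state early. The forecaster judged that these two pulls would balance in the barrier. The forecaster pictured the forming C6-N2 bond as stretched beyond a normal single bond and short enough for real orbital overlap.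

So how long is the forming bond at the saddle point? The optimised structure has C6-N2 measuring 2.20 Å at the transition state, against C6-N2 measuring 1.46 Å at the product end of the path. The blind forecast of 2.18 Å for C6-N2 at the transition state is 0.02 Å shorter than the calculated value and counts as a hit.

Charges are IAO charges and bond orders are Wiberg bond orders in the IAO basis, at B3LYP-D3(BJ)/def2-SVP. The new bond comes in with a C6-N2 bond order of 0.42 at the transition state, and C6-N2 stands at 39% of its change in bond order. The rest of the chain shows a C4-C7 bond order of 1.33, a C6-C4 bond order of 1.45 and an N3-N2 bond order of 2.12. The saddle point is early, and the path runs in one stage.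

What charge do the two ring-closing ends carry? The calculation has -0.31 e on C6 at the reactant end of the path, then -0.34 e on C6 at the transition state. At the nitrogen end stand -0.12 e on N2 at the reactant end of the path, then -0.08 e on N2 at the transition state.

Now, how high is the climb? Barriers are counted from the minimum at the reactant end of the path; unless something else is named they are given in electronic energy, in the gas phase, at ωB97M-V/def2-TZVP//B3LYP-D3(BJ)/def2-SVP. Keeping the structures of the saddle point and of the minima on both sides as B3LYP-D3(BJ)/def2-SVP gave them, the barrier in electronic energy above the minimum at the reactant end of the path in the gas phase is 23.2 kcal/mol at B3LYP-D3(BJ)/def2-SVP, 22.3 kcal/mol at B3LYP/6-31G(d), 23.3 kcal/mol at PBE0-D3(BJ)/def2-SVP, 23.0 kcal/mol at PBE0-D3(BJ)/def2-TZVP and 24.8 kcal/mol at ωB97M-V/def2-TZVP. On the barrier itself, the blind forecast of 23.0 kcal/mol for the barrier in electronic energy above the minimum at the reactant end of the path at ωB97M-V/def2-TZVP//B3LYP-D3(BJ)/def2-SVP in the gas phase lies 1.8 kcal/mol under the calculated value and counts as a hit.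

Two continuum checks on that climb come next. Going from the gas phase to the SMD (solvation model based on density) continuum model of acetonitrile at B3LYP-D3(BJ)/def2-SVP, in electronic energy, lowers the barrier, counted from the reactant at its lowest located minimum, by 1.2 kcal/mol. Going from the gas phase to the SMD (solvation model based on density) continuum model of toluene at B3LYP-D3(BJ)/def2-SVP, in electronic energy, moves the barrier, counted from the reactant at its lowest located minimum, by 0.7 kcal/mol, which counts as about the same.

And where does the closed ring end up? The step finishes with a -18.2 kcal/mol reaction energy in electronic energy between the minima at the two ends of the path at ωB97M-V/def2-TZVP//B3LYP-D3(BJ)/def2-SVP in the gas phase.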